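`c1(NC(N(C[CH:3]=[CH2:4])c2ccc(c([c:5]2)C(=O)OC)O)=O)nc2c(cc(cc2)Cl)s1`

The bonds to name are C4-C5 and C4-C3, in the reaction as drawn: `c1(NC(N(C[CH:3]=[CH2:4])c2ccc(c([c:5]2)C(=O)OC)O)=O)nc2c(cc(cc2)Cl)s1>>c1(C(OC)=O)[c:5]2c(N(C(Nc3nc4c(cc(cc4)Cl)s3)=O)C[CH:3][CH2:4]2)ccc1O`. C4-C5 forms, and C4-C3 drops to a single bond. The drawing shows no bond that breaks.

The change drawn is an attack of an aryl radical on an allyl group that makes a six-membered ring.

What sits on the reacting atoms? C5 is the ring carbon that carries neither a hydrogen nor a group, and its neighbours are the ring carbon with the ester group and the ring carbon with the nitrogen. That nitrogen holds the allyl group through its methylene, and it also bears a carbonyl group that links it to the chlorinated fused ring system. C4 is the terminal carbon of the allyl group, and C3 is the carbon next to it. In the product, C3 lies inside the new ring and carries the unpaired electron.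

What is the distance across the forming bond? The computation finds C4-C5 of length 2.33 Å in the transition structure, beside C4-C5 at 1.52 Å at the product end.

And what of the double bond on the allyl group? The optimised structures have C4-C3 of length 1.32 Å at the reactant end, then C4-C3 at 1.35 Å at the saddle and C4-C3 at 1.49 Å at the path's product end.

How high is the climb to this transition state, and where does the step end? For the energies, barriers count from the minimum at the start of the path, in gas-phase free energy (Grimme's treatment of low modes, at 298 K and 1 atm). Geometries and energies come from a neural network potential named OrbMol v2. The climb comes out as a barrier that comes to 3.9 kcal/mol. For the whole step, the computation gives a reaction energy that comes to -33.5 kcal/mol from start to end of the path. The barrier comes from one starting conformer. The potential imitates ωB97M-V/def2-TZVPD.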